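Look at the reaction as drawn: `C1c2cc(OC[CH2:6])c(c(c2C([C@@]1(C1CCCC1)C)=O)Cl)Cl.N#C[CH:5]=[CH2:4]>>[CH:5]([CH2:4][CH2:6]COc1c(c(Cl)c2C(=O)[C@](Cc2c1)(C)C1CCCC1)Cl)C#N`. What sits around the reacting atoms? In the substrate, C6 is a methylene end that carries the unpaired electron, at the tip of a two-carbon chain bound through oxygen to a benzene ring. That ring also bears two chlorine atoms and is fused to a five-membered ketone ring, whose quaternary carbon holds a methyl and a cyclopentyl group. In the acrylonitrile, C4 is the bare methylene end and C5 carries the cyano group.

Which alkene carbon does C6 meet? As drawn, it is C4, the carbon without the cyano group. So C6-C4 forms, and C4-C5 becomes single. What do you find in the product? The unpaired electron now sits on C5, right beside the cyano group.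

The drawing shows an addition of a carbon radical to an alkene that carries an acceptor group.

You now have three open questions. How far apart are C6 and C4 at the transition state, how stretched is the alkene bond there, and what does the step cost?

Take the geometry first. The computation shows C6-C4 at 2.34 Å at the saddle, alongside C4-C5 measuring 1.35 Å at the transition state. Set beside these are C4-C5 measuring 1.33 Å at the path's reactant end and C4-C5 measuring 1.49 Å in the path's last minimum. The other bond shows a C6-C4 length of 1.54 Å at the path's product end.

Now the energies: counting starts at the complex of both partners, in gas-phase electronic energy. The neural network potential OrbMol v2 supplied both geometries and energies.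

How high is the step, then? You are looking at a 9.9 kcal/mol barrier. And where does it finish? The step comes out with a reaction energy of -27.7 kcal/mol, from start to end of the path. Only one starting arrangement and conformer of the partners was followed. The potential mimics ωB97M-V/def2-TZVPD.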